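What happens in this step, `CO[C:2]1=[C:3]([N+](=O)[O-])[C@H:6]2CC[C@@H:5]1[C:1]2=[O:9]>>CO[C:2]1=[CH:5]CC[CH:6]=[C:3]1[N+](=O)[O-].[C-:1]#[O+:9]`, how high is its barrier, and what does its transition state look like?

On seeing these structures, the forecaster reasoned that the carbonyl bridge C1 would detach from both C5 and C6 in one motion. The step drawn here, read from left to right, is a cheletropic loss of carbon monoxide from a cyclic ketone to a diene.

Let us read the drawing slowly, the way the forecaster had to. The reactant is built on a six-membered ring spanned by a one-carbon bridge. C2 carries the methoxy group and C3 carries the nitro group, and these two atoms share the ring's double bond. C1 is joined to C5 and C6, and it holds O9 as its carbonyl oxygen. As drawn, C6-C1 and C5-C1 break, C6-C3 and C2-C5 rise to double bonds, C1-O9 rises to a triple bond, and C3-C2 drops to a single bond. That leaves a ring diene and carbon monoxide.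

Now the reasoning from there. The forecaster expected the methoxy group on C2 to donate toward C5 as C5-C1 stretched. It reasoned that the nitro group on C3 would accept the electron density flowing toward C6. The forecaster concluded that C5-C1 should be stretched beyond C6-C1 at the transition state. The forecaster judged that the substituents should ease the barrier without collapsing it. The transition state was expected to be central.

Let us turn to the calculation and begin with the two bonds to the bridge. The reactant has C6-C1 at 1.54 Å at the reactant end of the path and C5-C1 at 1.55 Å. The saddle point of the step carries a single imaginary frequency of 497i cm-1. Of the stretching of the two breaking bonds in the imaginary mode, C6-C1 makes up 72%, and of the stretching of the two breaking bonds in the imaginary mode, C5-C1 makes up 28%. On the C6 side, the optimised structure has C6-C1 at 1.99 Å at the transition state. The forecast of 2.02 Å for C6-C1 came out 0.03 Å too long, which counts as a hit. On the C5 side, it has C5-C1 at 2.27 Å. The forecast of 2.30 Å for C5-C1 came out 0.03 Å too long, which counts as a hit.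

Next, how far have the bonds come at that point? The charges are IAO charges and the bond orders are of Wiberg's kind, in the IAO basis, at B3LYP-D3(BJ)/def2-SVP. The two bonds to the bridge keep a bond order of 0.45 for C6-C1 at the transition state and a bond order of 0.30 for C5-C1. Inside the ring, the calculation has a bond order of 1.32 for C6-C3, a bond order of 1.39 for C2-C5 and a bond order of 1.24 for C3-C2. The carbon-oxygen bond of the bridge stands at a bond order of 2.26 for C1-O9. The bridge carbon has 0.40 e on C1 at the reactant end of the path, against 0.20 e on C1 at the transition state.

Now for the look of the transition state as a whole. C6-C1 has covered 51% of the way to its product bond order, and C5-C1 has covered 66% of the way to its product bond order. On average the two breaking bonds stand at 59% of their change in bond order. The step has a synchronicity of 0.87 at the transition state. The blind forecast that the transition state would be central holds: this is a central transition state. Along the path the bonds change in one stage.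

That leaves the energies, which need one convention. Unless something else is named, an energy here is an electronic energy at ωB97M-V/def2-TZVP on geometries from B3LYP-D3(BJ)/def2-SVP in the gas phase, and a barrier is counted from the reactant at its lowest located minimum. For the two sides of the step, the calculation arrives at a reaction energy in electronic energy between the separate, relaxed molecules of the two sides at ωB97M-V/def2-TZVP//B3LYP-D3(BJ)/def2-SVP in the gas phase that comes to 7.6 kcal/mol. The climb to the saddle point comes out as a 38.5 kcal/mol barrier in electronic energy above the reactant at its lowest located minimum at ωB97M-V/def2-TZVP//B3LYP-D3(BJ)/def2-SVP in the gas phase. The blind forecast of 28.0 kcal/mol for the barrier in electronic energy above the reactant at its lowest located minimum at ωB97M-V/def2-TZVP//B3LYP-D3(BJ)/def2-SVP in the gas phase came out 10.5 kcal/mol too low.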